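`C=[C:9]1[CH-:6][N@@+:4]1(C)N`

Let me take the bonds in turn. N4-C9 breaks. C6-C9 rises to a double bond. These are the changes I have to follow, and both meet at C9.

Now the structures. The reactant is `C=[C:9]1[CH-:6][N@@+:4]1(C)N`. It holds a ring of three atoms: N4, C6 and C9. N4 carries a formal positive charge, a methyl group and an amino group. C6 carries a formal negative charge and one hydrogen. C9 carries a methylene group outside the ring, joined by a double bond. The product is `C=[C:9]=[CH:6][N:4](C)N`. The ring is gone. C9 now stands between two double bonds, one to the methylene carbon and one to C6. N4 is neutral and stays bonded to C6. The formal charges of the reactant have both vanished in the drawing.

The whole step written out is `C=[C:9]1[CH-:6][N@@+:4]1(C)N>>C=[C:9]=[CH:6][N:4](C)N`. The reacting atoms are the ring atoms themselves, so the transition state has them in a ring of three atoms.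

What is open? How long is N4-C9 on the way up, and how much bond is left in it there? Where on the path does the transition state lie? How high is the barrier? Does the path run in one go or with a pause? And where does the energy stand once N4-C9 has opened?

I need conventions before I read anything. For the bonds, bond orders are Wiberg bond orders in the IAO basis. For the energies, what follows is electronic energy at B3LYP-D3(BJ)/def2-SVP in the gas phase wherever nothing else is named, with each barrier counted from the minimum at the reactant end of the path.

I start on the reactant side and watch the ring bond from nitrogen to C9. I want its length, its bond order and the energy at one place on the climb. In the calculation, 27% into the stretch of the path in which the bonds change, the electronic energy at B3LYP-D3(BJ)/def2-SVP in the gas phase stands at 5.9 kcal/mol above the minimum at the reactant end of the path; N4-C9 is 1.65 Å long (bond order 0.69).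

Next I look for the top. Where is it? According to the computed path, the transition state comes at 44% of the stretch of the path in which the bonds change. How does that place rank against the bond changes? Here judged by how far the bond changes have come, the transition state is early. And when is the ring bond at the midpoint of its change? The bond orders say that N4-C9 reaches half of its change at 54% of the stretch of the path in which the bonds change.

Now the height. The path's own level yields a barrier in electronic energy above the minimum at the reactant end of the path at B3LYP-D3(BJ)/def2-SVP in the gas phase that comes to 7.3 kcal/mol. Beside it, a single-point energy on the same geometry yields a barrier in electronic energy above the minimum at the reactant end of the path at ωB97M-V/def2-TZVP//B3LYP-D3(BJ)/def2-SVP in the gas phase that comes to 9.1 kcal/mol.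

Is there any stop on the way? On that, the path runs in one stage.

One thing is left. I go to the product end of the stretch and look once again at nitrogen and C9, at the distance between them and at what remains of the bond. There, 99% into the stretch of the path in which the bonds change, the electronic energy at B3LYP-D3(BJ)/def2-SVP in the gas phase stands at 9.9 kcal/mol below the minimum at the reactant end of the path; N4-C9 is 2.00 Å long (bond order 0.15).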